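The reaction as drawn, `O[C@@H:2]1[CH2:8][C@H:7](O)[CH2:1]1>>O[CH:2]=[CH2:1].O[CH:7]=[CH2:8]`, has hydroxyl groups on two of its four reacting carbons, one on C2 and one on C7. In this step, as in every member of its class, two carbon-carbon bonds break and two carbon-carbon single bonds become double bonds; the members are steps that start from one molecule, all from two public data sets and recomputed here. In the steps of one class the same bonds change and the same ones share an atom; the members have at most 10 non-hydrogen atoms.

The starting material is a cyclobutane diol, one molecule built on a ring of four carbons, joined in the order C2, C8, C7, C1 and back to C2. C2 and C7 share no bond; each carries its hydroxyl group and one hydrogen, and each is drawn as a stereocentre. C8 and C1 are plain methylene carbons, each bonded to both of the hydroxyl-bearing carbons. All four ring atoms are reacting atoms, and the hydroxyl groups are the only substituents on the ring. C7-C1 and C8-C2 are the two bonds that break, and they share no atom. C7-C8 and C2-C1 are the remaining ring bonds, and each rises to a double bond. At the saddle point the reacting atoms form a ring of four atoms. What comes out is two molecules of one compound, vinyl alcohol: each new double bond has a hydroxyl group at one end, on C2 in one molecule and on C7 in the other, and a methylene end at the other, C1 and C8.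

The two barriers told here count from the minimum at the reactant end of the path; in this class one molecule passes through the saddle point; all at B3LYP-D3(BJ)/def2-SVP, geometries and harmonic frequencies too, as an ideal gas at 298.15 K and 1 atm. The Gibbs free energy of activation is the electronic barrier plus the changes in zero-point energy and thermal enthalpy, plus the entropy term, which is minus the temperature times the change in entropy. This step has an electronic barrier of 77.5 kcal/mol; in free energy it stands at 73.4 kcal/mol: a correction of -4.1 kcal/mol. One molecule keeps its translation and nearly all its rotation: the entropy term alone comes to -0.7 kcal/mol. Counted over 63 of the class's steps, the correction has a median of -3.3 kcal/mol; the middle four fifths reach from -5.0 kcal/mol to -1.7 kcal/mol; the step told here lies inside that range. An estimate for a further step of the class: its electronic barrier with 3.3 kcal/mol taken off, give or take 1.7 kcal/mol; at least four counted steps in five bear that out. The rule's answer for this step is 74.2 kcal/mol, the calculated barrier 73.4 kcal/mol; they part by 0.8 kcal/mol: inside the margin.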